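Begin with what the drawing settles and nothing beyond it. The reaction `CC(=O)O[C:3]([CH:9]=[CH2:8])=[CH2:7].Clc1ccccc1[CH:6]=[O:4]>>CC(=O)O[C:3]1=[CH:9][CH2:8][O:4][C@H:6](c2ccccc2Cl)[CH2:7]1` joins the diene `[CH2:8]=[CH:9][C:3](=[CH2:7])OC(C)=O` to the aldehyde `[O:4]=[CH:6]c1ccccc1Cl`. Two bonds form, C7-C6 and C8-O4, and a six-membered ring closes. The ester group sits on C3, next to C7. The 2-chlorophenyl group sits on C6 itself, the carbonyl carbon that gains a bond to C7. The second member keeps the diene and carries difluoromethyl on C6 instead, in the aldehyde `O=CC(F)F`. The one change therefore stands directly on a reacting atom.

What would one expect from that? The forecaster reasoned that the barrier would fall as the aldehyde became more electrophilic. It expected the two fluorines on the carbon next to C6 to lower the carbonyl acceptor orbital considerably. It thought that the aryl ring would lower that orbital only modestly. The forecaster reasoned that the chlorine on the ring would pull too weakly to match two fluorines. The forecaster concluded that the difluoromethyl member would have the lower barrier, and it guessed the size of the gap.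

What follows is electronic energy at ωB97M-V/def2-TZVP on geometries from B3LYP-D3(BJ)/def2-SVP in the gas phase, with each barrier counted from the separated molecules, wherever nothing else is named. Concerning the direction of the difference, the blind forecast that the difluoromethyl member would have the lower barrier holds: the barrier in electronic energy above the separated molecules at ωB97M-V/def2-TZVP//B3LYP-D3(BJ)/def2-SVP in the gas phase for the difluoromethyl member, 16.0 kcal/mol, is lower than that for the 2-chlorophenyl member, 19.4 kcal/mol. The blind forecast of 5.0 kcal/mol for the gap by which the difluoromethyl member would lie below the other, both barriers taken in electronic energy above the separated molecules at ωB97M-V/def2-TZVP//B3LYP-D3(BJ)/def2-SVP in the gas phase, came out 1.6 kcal/mol too large, which counts as a hit. Side by side, the barrier in electronic energy above the separated molecules at ωB97M-V/def2-TZVP//B3LYP-D3(BJ)/def2-SVP in the gas phase of the difluoromethyl member lies 3.4 kcal/mol below that of the 2-chlorophenyl member.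

A barrier alone is silent on how the bonds are being made. What has to be known next is the geometry of each transition state. The group was changed on C6. The next bond to ask about is C7-C6. How long is it at each saddle point? C7-C6 at the transition state of the 2-chlorophenyl member, 2.03 Å, is longer than that bond at the transition state of the difluoromethyl member, 1.94 Å. One end of the forming ring is only part of the answer. What of C8-O4? C8-O4 at the transition state of the difluoromethyl member, 2.22 Å, is longer than that bond at the transition state of the 2-chlorophenyl member, 1.99 Å.

Distances alone leave a question open, and a second measure is needed. The bond orders are of Wiberg's kind, in the IAO basis, at B3LYP-D3(BJ)/def2-SVP. How far have the two forming bonds come? The mean share of their change in bond order that the two forming bonds have made at the transition state of the difluoromethyl member, 38%, is smaller than that at the transition state of the 2-chlorophenyl member, 45%. Do they change evenly? The synchronicity at the transition state of the difluoromethyl member, 0.68, is smaller than that at the transition state of the 2-chlorophenyl member, 0.90, and C7-C6 is further along than C8-O4 at the transition state of the difluoromethyl member. Where on the path does each saddle point stand? The transition state of the 2-chlorophenyl member is central, while the transition state of the difluoromethyl member is early.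

Where does the step end? The reaction energy in electronic energy between the separate, relaxed molecules of the two sides at ωB97M-V/def2-TZVP//B3LYP-D3(BJ)/def2-SVP in the gas phase for the difluoromethyl member, -35.8 kcal/mol, is lower than that for the 2-chlorophenyl member, -27.7 kcal/mol. A second pair of barriers belongs beside the first. The barrier in electronic energy above the separated molecules at B3LYP-D3(BJ)/def2-SVP in the gas phase for the difluoromethyl member, 10.3 kcal/mol, is lower than that for the 2-chlorophenyl member, 14.2 kcal/mol.

Does the C8-O4 distance at the transition state go along with the barrier?

In this pair the lower barrier in electronic energy above the separated molecules at ωB97M-V/def2-TZVP//B3LYP-D3(BJ)/def2-SVP in the gas phase goes with the longer C8-O4 distance at the transition state.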